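`C[C:1]1=[CH:5][S:9][C@H:2]1OC(F)(F)F`

Which bonds have to be made and broken when this four-membered ring opens?

The bonds to look at are S9-C2, S9-C5, C1-C2 and C5-C1, in this reaction: `C[C:1]1=[CH:5][S:9][C@H:2]1OC(F)(F)F>>C/[C:1]([CH:5]=[S:9])=[CH:2]\OC(F)(F)F`. The step drawn here, read from left to right, is a four-electron ring opening of a 2H-thiete.

On the left stands a four-membered ring of three carbon atoms and one sulfur atom, with one double bond in it. On the right stands an open chain with two double bonds. S9-C2 breaks, and it is the one bond that is lost outright. No new bond links two atoms that were apart on the left: both double bonds of the product stand on pairs of atoms already joined in the ring. S9 stays attached through S9-C5, and S9-C5 rises to a double bond, leaving a carbon-sulfur double bond at the end of the chain. C5-C1, the double bond of the ring, drops to a single bond. C1-C2 rises to a double bond. C2 is a stereocentre on the left and bears the trifluoromethoxy group; on the right it is an alkene carbon, and the stereocentre is gone. C1 bears the methyl group. As drawn, the new C1-C2 double bond has the trifluoromethoxy group on the same side as the methyl group.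

Both reaction energies are taken between the reactant and the product, each at its lowest located minimum, the reactant side's energy being taken off the product side's; the class is one in which one molecule becomes another; geometries, harmonic frequencies and energies are all computed at B3LYP-D3(BJ)/def2-SVP in the gas phase; 298.15 K, every species an ideal gas at 1 atm; the entropy term means minus the temperature times the entropy of the product side less that of the reactant side, so lost entropy shows as a plus. For this step the calculation gives a reaction energy of -11.9 kcal/mol in electronic energy and of -13.1 kcal/mol in free energy: its correction is -1.2 kcal/mol. By itself the entropy term is -1.5 kcal/mol: no molecule is gained or lost, so almost none of the free motion becomes vibration, or vibration free motion; the rest of the correction, +0.3 kcal/mol, is zero-point energy and thermal enthalpy. Taking every class together, over 17,607 computed steps in which one molecule becomes another, none larger than 26 non-hydrogen atoms, the middle one of the corrections is +0.1 kcal/mol; four in five stay between -1.6 kcal/mol and +3.1 kcal/mol; so the rule by the count of molecules reads, for a step of no known class: its electronic reaction energy unchanged, with 3.0 kcal/mol as the margin. Counting this class alone, 106 steps give a median correction of -1.0 kcal/mol, four in five between -1.6 kcal/mol and -0.2 kcal/mol; the step told here stands inside that range. To estimate the reaction energy in free energy of a further step of this class, take 1.0 kcal/mol off its electronic reaction energy and allow a margin of 0.8 kcal/mol, and at least four in five of the counted corrections lie that near the median; a margin here is on the correction alone, not on the reaction energy's own accuracy; this class's margin exceeds half of its median correction (0.8 kcal/mol against 1.0 kcal/mol): four in five counted steps are corrected the same way, by anything from -1.6 kcal/mol to -0.2 kcal/mol, so the class's rule gives the sign rather than the amount. This step by the count of molecules: -11.9 kcal/mol unchanged, against -13.1 kcal/mol from the calculation, a gap of 1.2 kcal/mol, inside the count's margin of 3.0 kcal/mol. The class's rule on this step: -11.9 kcal/mol less 1.0 kcal/mol gives -12.9 kcal/mol, which lies 0.2 kcal/mol from the computed -13.1 kcal/mol, inside the class's margin of 0.8 kcal/mol; of the two the class's rule lands nearer.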